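`C/[C:8](O)=[C:6](\N)[CH:5]=[O:2]`

Student: If I replace the hydrogen on C5 with an amino group, what happens to the barrier of this ring closure?

Start with what the drawings tell you. The hydrogen member is `C/[C:8](O)=[C:6](\N)[CH:5]=[O:2]` and the amino member is `C/[C:8](O)=[C:6](\N)[C:5](N)=[O:2]`. In each, C8 carries a methyl and a hydroxyl group, C6 carries an amino group, and C5 is the carbonyl carbon joined to O2. The step is `C/[C:8](O)=[C:6](\N)[CH:5]=[O:2]>>C[C:8]1(O)[O:2][CH:5]=[C:6]1N` for one and `C/[C:8](O)=[C:6](\N)[C:5](N)=[O:2]>>C[C@@:8]1(O)[O:2][C:5](N)=[C:6]1N` for the other. C8-O2 forms. C8-C6 drops to a single bond, C6-C5 rises to a double bond, and C5-O2 drops to a single bond. The product ring as drawn has four atoms. The varied group stands on C5 itself, an atom of two bonds that change their order, and next to O2, the atom that makes the new bond.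

From the structures alone, a forecaster reasoned that the amino lone pair would push electron density onto O2. It reasoned that a richer O2 should attack C8 more readily, and that C5 could carry positive character shared with the nitrogen as the ring closes. The forecaster thought about the opposing point as well, that the amide reactant would be stabilised by its own conjugation and would have to twist. The forecaster judged this cost to be the lesser of the two effects. It therefore expected the amino member to have the lower barrier, by a moderate margin.

A word on conventions before any energy: the level is ωB97M-V/def2-TZVP//B3LYP-D3(BJ)/def2-SVP in the gas phase and the energies are given in electronic energy, unless something else is named; a barrier is counted from the minimum at the reactant end of the path. On the question of which member closes over which barrier, the blind forecast that the amino member would have the lower barrier does not hold: the barrier in electronic energy above the minimum at the reactant end of the path at ωB97M-V/def2-TZVP//B3LYP-D3(BJ)/def2-SVP in the gas phase for the hydrogen member, 52.3 kcal/mol, is lower than that for the amino member, 54.9 kcal/mol. As for the size of the difference, the blind forecast of 3.0 kcal/mol for the gap by which the amino member would lie below the other, both barriers taken in electronic energy above the minimum at the reactant end of the path at ωB97M-V/def2-TZVP//B3LYP-D3(BJ)/def2-SVP in the gas phase, came out 5.6 kcal/mol too large. Going from one member to the other, the barrier in electronic energy above the minimum at the reactant end of the path at ωB97M-V/def2-TZVP//B3LYP-D3(BJ)/def2-SVP in the gas phase of the amino member lies 2.6 kcal/mol above that of the hydrogen member.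

Now look at each transition state, where the reacting atoms form a ring of four atoms. The bond to ask about is C8-O2, the one that O2 makes. For reading what comes next, bond orders are Wiberg bond orders in the IAO basis, at B3LYP-D3(BJ)/def2-SVP. In the optimised saddle points, the share of its change in bond order that C8-O2 has made at the transition state of the amino member, 39%, is larger than that at the transition state of the hydrogen member, 30%. On the position along the path, the transition state is early in both members. The end of the step differs too: the reaction energy in electronic energy between the minima at the two ends of the path at ωB97M-V/def2-TZVP//B3LYP-D3(BJ)/def2-SVP in the gas phase for the amino member, 43.4 kcal/mol, is higher than that for the hydrogen member, 30.7 kcal/mol.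

And the C8-O2 distance at the transition state, how does it go with the barrier?

In this pair the lower barrier in electronic energy above the minimum at the reactant end of the path at ωB97M-V/def2-TZVP//B3LYP-D3(BJ)/def2-SVP in the gas phase goes with the longer C8-O2 distance at the transition state.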